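`C[C:3](C)=[S+:6][O-:8].CC(C)OC[C:9]#[CH:7]`

I start with the atoms that will react. C3 carries two methyl groups and is doubly bonded to S6. S6 carries a formal positive charge and is bonded to O8, which carries a formal negative charge. On the other partner, C7 is the terminal alkyne carbon and bears one hydrogen. C9, at the other end of the triple bond, bears a methylene group, and that methylene leads through an ether oxygen to an isopropyl group. I write the step down as drawn: `C[C:3](C)=[S+:6][O-:8].CC(C)OC[C:9]#[CH:7]>>CC(C)OC[C:9]1=[CH:7][O:8][S:6][C:3]1(C)C`.

The step drawn here, read from left to right, is a 1,3-dipolar cycloaddition of a sulfine (a thiocarbonyl oxide) to an alkyne.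

I read across the arrow. Two bonds form: C3-C9 and O8-C7. C3-S6 drops to a single bond. C9-C7 is triple on the left and double on the right. The product holds a five-membered ring of C3, S6, O8, C7 and C9. It carries no formal charges. At the transition state, the reacting atoms form a ring of five atoms.

Three questions are open. How high is the saddle point? How does that height change with the energy method on one fixed set of structures? Where does the step end?

I begin with the height, and I fix what the word means: unless the sentence names something else, read every energy as electronic energy at ωB97M-V/def2-TZVP on geometries from B3LYP-D3(BJ)/def2-SVP in the gas phase and every barrier as measured from the separated molecules. The saddle point then carries a barrier of 24.0 kcal/mol in electronic energy above the separated molecules at ωB97M-V/def2-TZVP//B3LYP-D3(BJ)/def2-SVP in the gas phase.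

That is one number for one saddle point. Now I hold the geometries still and change the energy method alone. One set of structures, the saddle point and the minima on both sides as optimised at B3LYP-D3(BJ)/def2-SVP, gives a barrier in electronic energy above the separated molecules in the gas phase of 14.1 kcal/mol at B3LYP-D3(BJ)/def2-SVP, 22.1 kcal/mol at B3LYP-D3(BJ)/def2-TZVP, 13.7 kcal/mol at PBE0-D3(BJ)/def2-SVP and 24.0 kcal/mol at ωB97M-V/def2-TZVP.

I take two of these against the method that produced the geometries, one at a time. Set against B3LYP-D3(BJ)/def2-SVP, B3LYP-D3(BJ)/def2-TZVP//B3LYP-D3(BJ)/def2-SVP raises the barrier, counted from the separated molecules, by 8.0 kcal/mol; both barriers are in electronic energy in the gas phase. On to the second comparison. Set against B3LYP-D3(BJ)/def2-SVP, PBE0-D3(BJ)/def2-SVP//B3LYP-D3(BJ)/def2-SVP moves the barrier, counted from the separated molecules, by 0.4 kcal/mol: the two values count as about the same; both barriers are in electronic energy in the gas phase.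

That leaves the end of the path, where the ring stands finished. I note a reaction energy that comes to -42.4 kcal/mol in electronic energy between the minima at the two ends of the path at ωB97M-V/def2-TZVP//B3LYP-D3(BJ)/def2-SVP in the gas phase. I write down a reaction energy that comes to -51.9 kcal/mol in electronic energy between the minima at the two ends of the path at B3LYP-D3(BJ)/def2-SVP in the gas phase.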